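`COC[S@@+:3]([CH2-:1])[C:8](C)(C)[CH3:4]`

On sulfur S3 of the ylide in `COC[S@@+:3]([CH2-:1])[C:8](C)(C)[CH3:4]>>COC[S:3][CH3:1].C[C:8](C)=[CH2:4]` sit three groups: a methoxymethyl group, the methylene carbon C1 with its formal negative charge, and the quaternary carbon C8, which carries two methyl groups and the methyl carbon C4. S3 bears the formal positive charge. H4 stands on C4, and C4 is one atom removed from S3. As drawn, H4 passes from C4 to C1: the H4-C1 bond forms and the H4-C4 bond breaks. The C8-S3 bond breaks as well, and C4-C8 rises to a double bond. The methoxymethyl group stays on S3, and C1 ends as a methyl group there. The step drawn here, read from left to right, is an alpha',beta elimination of a free sulfonium ylide over five centres, the ylide carbon taking the beta hydrogen, giving an alkene and a sulfide.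

The saddle point and the minima on both sides were optimised at B3LYP-D3(BJ)/def2-SVP in the gas phase. At that saddle point the reacting atoms C1, H4, C4, C8 and S3 form a ring of five atoms. Every other level in this discussion is a single point on those geometries. How high does the saddle point lie above the ylide at the level of the geometry? And what becomes of that number when the same structures are taken to other levels? Unless something else is named, barriers are counted from the reactant at its lowest located minimum and given in electronic energy, in the gas phase, at B3LYP-D3(BJ)/def2-SVP.

The shifts come before the barriers themselves. Take one functional at a time, and one basis set after another inside it. With B3LYP-D3(BJ)/def2-SVP as the reference, B3LYP/def2-SVP//B3LYP-D3(BJ)/def2-SVP moves the barrier, counted from the reactant at its lowest located minimum, by no more than 0.3 kcal/mol, in electronic energy in the gas phase: the two values count as about the same. Next in that family stands a second basis set: with B3LYP-D3(BJ)/def2-SVP as the reference, B3LYP/6-31G(d)//B3LYP-D3(BJ)/def2-SVP moves the barrier, counted from the reactant at its lowest located minimum, by no more than 1.0 kcal/mol, in electronic energy in the gas phase: the two values count as about the same (this shift includes the effect of dropping the dispersion correction). Two further levels carry other functional names. The first of them keeps the reference basis set: with B3LYP-D3(BJ)/def2-SVP as the reference, ωB97X-D/def2-SVP//B3LYP-D3(BJ)/def2-SVP gives a barrier, counted from the reactant at its lowest located minimum, that is 4.5 kcal/mol higher, in electronic energy in the gas phase. The remaining level differs in both name and basis set: with B3LYP-D3(BJ)/def2-SVP as the reference, M06-2X/6-311+G(d,p)//B3LYP-D3(BJ)/def2-SVP gives a barrier, counted from the reactant at its lowest located minimum, that is 5.7 kcal/mol higher, in electronic energy in the gas phase.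

The barriers themselves come in the same sequence. The reference is a barrier of 8.8 kcal/mol at B3LYP-D3(BJ)/def2-SVP in the gas phase, in electronic energy, above the reactant at its lowest located minimum. The first single point gives a barrier of 8.5 kcal/mol at B3LYP/def2-SVP//B3LYP-D3(BJ)/def2-SVP in the gas phase, in electronic energy, above the reactant at its lowest located minimum. The second gives a barrier of 9.8 kcal/mol at B3LYP/6-31G(d)//B3LYP-D3(BJ)/def2-SVP in the gas phase, in electronic energy, above the reactant at its lowest located minimum. The third comes to a barrier of 13.3 kcal/mol at ωB97X-D/def2-SVP//B3LYP-D3(BJ)/def2-SVP in the gas phase, in electronic energy, above the reactant at its lowest located minimum. The fourth comes to a barrier of 14.5 kcal/mol at M06-2X/6-311+G(d,p)//B3LYP-D3(BJ)/def2-SVP in the gas phase, in electronic energy, above the reactant at its lowest located minimum.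

Where do the sulfide and the alkene lie relative to the ylide? Starting again from the reference, the step has a -35.1 kcal/mol reaction energy at B3LYP-D3(BJ)/def2-SVP in the gas phase, in electronic energy, between the separate, relaxed molecules of the two sides. The first single point gives a -44.0 kcal/mol reaction energy at B3LYP/def2-SVP//B3LYP-D3(BJ)/def2-SVP in the gas phase, in electronic energy, between the separate, relaxed molecules of the two sides. The second gives a -46.4 kcal/mol reaction energy at B3LYP/6-31G(d)//B3LYP-D3(BJ)/def2-SVP in the gas phase, in electronic energy, between the separate, relaxed molecules of the two sides. The third comes to a -36.3 kcal/mol reaction energy at ωB97X-D/def2-SVP//B3LYP-D3(BJ)/def2-SVP in the gas phase, in electronic energy, between the separate, relaxed molecules of the two sides. The fourth comes to a -36.5 kcal/mol reaction energy at M06-2X/6-311+G(d,p)//B3LYP-D3(BJ)/def2-SVP in the gas phase, in electronic energy, between the separate, relaxed molecules of the two sides.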